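What the forecaster could see was the pair of drawn structures, the list of changing bonds, and the method; what it could not see was any number from the calculation. The reactant is `C[O:6][CH2:8][CH:2]=[C:3]=N` and the product `[H]/N=[C:3](\[O:6]C)[CH:2]=[CH2:8]`. Read from the drawings, the methoxy oxygen O6 is bonded to the methylene carbon C8 in the reactant and to C3 in the product. C8-O6 breaks and C3-O6 forms. C2-C8 rises to a double bond, and C3-C2 drops to a single bond. The reacting atoms C8, C2, C3 and O6 form a ring of four atoms at the transition state.

The forecaster reasoned that C3 would be the electrophilic centre of the cumulated unit and that a lone pair on O6 would attack it as the bond from O6 to the methylene carbon loosened. It reasoned that the cumulated reactant should lie high in energy and that the conjugated product, with oxygen donating into the imine carbon, should lie low. The forecaster argued that the tight ring would nevertheless be costly, that the oxygen would have to bridge two carbons separated by one atom, and, mistakenly, that positive charge developing at the methylene carbon would be poorly stabilised (that carbon is allylic, so the charge can spread onto C3 and the nitrogen). Weighing these two sides, the forecaster expected a barrier that the driving force could only partly offset. For the geometry the forecaster expected the breaking bond to be stretched moderately and the forming bond to be the longer of the two. The position of the transition state was expected to be central.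

The RGD1 data set gives the saddle point and the energies: electronic energies at B3LYP-D3/TZVP in the gas phase, each side as the set optimised it. Ours, on the set's geometries, are the bond orders (Wiberg, IAO basis) and the IAO charges, at B3LYP-D3(BJ)/def2-SVP. The set assigned the saddle point to this reaction with a trained classifier, and it reports no path followed from it at a DFT level. In the set the step runs the other way round, from the side told here as the product; the barrier at the set's level is counted from the set's own energies of the saddle point and of the side told here as the reactant.

The geometry of the saddle point comes before the energies. For the breaking bond the optimised structure has C8-O6 at 1.98 Å at the transition state, and the forecast of 1.90 Å for C8-O6 was 0.08 Å too short, which counts as a hit. The forming bond appears as C3-O6 at 1.97 Å; here the forecast of 2.05 Å for C3-O6 was 0.08 Å too long, which counts as a hit. The bond orders describe the same picture in another currency, with a C8-O6 bond order of 0.46 and a C3-O6 bond order of 0.39. The carbon hinge of the ring shows a C2-C8 bond order of 1.40 and a C3-C2 bond order of 1.36. Expressed as shares of each bond's change, C8-O6 stands at 53% of its change in bond order, and C3-O6 stands at 37% of its change in bond order. The two forming and breaking bonds have made 45% of their change in bond order on average. On the position of the saddle point, the blind forecast that the transition state would be central holds: this is a central transition state.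

Turning to the energies, the two sides are separated by a reaction energy that comes to -21.0 kcal/mol. The way back meets a 68.8 kcal/mol reverse barrier above the product. In the direction told here, the calculation finds a 47.8 kcal/mol barrier above the reactant, and the blind forecast of 38.0 kcal/mol for the barrier was 9.8 kcal/mol too low.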